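The drawn reaction `[H]/N=[C:8](C(C)(C)O)\[N+:4](=[CH:9]\C)[CH2-:3]>>[H]/N=[C:8](/C(C)(C)O)[CH2:3]/[N:4]=[CH:9]\C` starts at a nitrogen, N4, that carries a formal positive charge and three carbon neighbours, one of which, the methylene carbon C3, carries a formal negative charge. The class of this step gathers steps that start from one molecule, drawn from a public data set and recomputed alike, in each of which, as here, a carbon-carbon bond forms and a carbon-nitrogen bond breaks. The sorting looks at the changing bonds and at which of them share an atom, at nothing beyond in the molecule; the members hold up to 10 non-hydrogen atoms. The reactant is one open-chain molecule, neutral overall, with its two formal charges on adjacent atoms. N4 is joined to C3 and to C8 by single bonds and to C9 by a double bond. C9 bears one hydrogen and a methyl group. C3 bears two hydrogens. C8 is an imine carbon: its double bond goes to a nitrogen outside the labelled atoms, which bears one hydrogen, and its third substituent is a tertiary carbon with two methyl groups and a hydroxyl group. In the step the C8-N4 bond breaks and the C3-C8 bond forms, and C8 with its imine and tertiary alcohol groups passes from N4 to the adjacent C3. At the saddle point C3, N4 and C8 form a three-membered ring, and C9 lies outside it. New in the product is the C3-C8 bond: C3 is a methylene group linking C8 and N4, and N4, now free of formal charge, bears C3 and C9 as its two carbon neighbours, while the formal negative charge on C3 is gone as well. Gas phase, electronic energies, barriers from the minimum at the reactant end of the path; the geometries come from B3LYP-D3(BJ)/def2-SVP. Between M06-2X/def2-TZVP and ωB97M-V/def2-TZVP this step's barrier moves by +0.4 kcal/mol: from 28.8 kcal/mol to 29.2 kcal/mol. Its class, 155 steps computed alike, has a median of -0.4 kcal/mol for that change, with eight of ten from -1.3 kcal/mol to +1.2 kcal/mol: this step lies inside that span. In the median the class hardly moves, by -0.4 kcal/mol: what matters is the allowance; take the barrier at M06-2X/def2-TZVP of a next step computed alike and add the median of its class; the barrier at ωB97M-V/def2-TZVP should lie within 1.6 kcal/mol of that: the sum lay that near in eight of ten or more of the steps counted. With nothing added this step's barriers at M06-2X/def2-TZVP and at ωB97M-V/def2-TZVP lie 0.4 kcal/mol apart; the sum with the median, 28.4 kcal/mol, is 0.8 kcal/mol off, within the allowance; here the barrier at M06-2X/def2-TZVP taken as it is lies nearer than the sum. This step is itself among the 155 steps counted.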